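In `C[C:1]([CH3:5])=[C:2](C)[N-:4][N+:7]#[C:8]c1ccncc1>>C[C:1](=[CH2:5])/[C:2](C)=[N:4]\[N:7]=[CH:8]\c1ccncc1` the bonds to be made and broken are H5-C8, which forms, and H5-C5, which breaks. The step drawn here, read from left to right, is a [1,6] shift of hydrogen from a methyl group, cis to the dipole on the far carbon of the vinyl group, to the nitrile carbon of an N-vinyl nitrile imine, giving an azine. This shift is one of two rival steps of this nitrile imine, and this calculation does not show it to beat the other, ring closure to a 4H-pyrazole. The molecule on the left is the nitrile imine, and it carries formal charges on two neighbouring nitrogens: plus on N7, minus on N4. C8 has no hydrogen on this side. It is joined to N7 by a triple bond and carries a pyridine ring, attached through the ring carbon opposite the ring nitrogen. N4 is joined to C2 by a single bond. C2 carries a methyl group and is double-bonded to C1, and C1 carries two methyl groups. C5 is the carbon of one of these, and H5 is one of its three hydrogens. The molecule on the right is the azine, an isomer of the nitrile imine with no formal charges. C8 now carries the former H5 beside the pyridine ring, and N7-C8 drops to a double bond. C2-N4 rises to a double bond, C1-C2 drops to a single bond, and C5-C1 rises to a double bond. C5 is now a methylene end with two hydrogens. A reaction energy is the difference between the reactant and the product, each at its lowest located minimum; the comparison is of electronic energies in the gas phase; both levels are run on one set of geometries, from B3LYP-D3(BJ)/def2-SVP. This step's reaction energy reads -20.6 kcal/mol at B3LYP-D3(BJ)/def2-SVP and -22.3 kcal/mol at B3LYP-D3(BJ)/def2-TZVP; the shift is -1.7 kcal/mol. For this class (99 counted steps), the shift has its median at -1.4 kcal/mol; -1.9 kcal/mol to -0.7 kcal/mol holds eight of ten; this step, one of those counted, lies inside that span. With a further step of this class in hand, the reaction energy at B3LYP-D3(BJ)/def2-TZVP is estimated as the one at B3LYP-D3(BJ)/def2-SVP less 1.4 kcal/mol, with a margin of 0.7 kcal/mol (how far that span reaches from its median); what the margin covers is the shift's spread among the counted steps, not the error of either level. For this step the rule yields -20.6 kcal/mol less 1.4 kcal/mol, that is -22.0 kcal/mol; at B3LYP-D3(BJ)/def2-TZVP the calculation gives -22.3 kcal/mol, 0.3 kcal/mol away, inside the margin; taken over unchanged, the value at B3LYP-D3(BJ)/def2-SVP would lie 1.7 kcal/mol from the one at B3LYP-D3(BJ)/def2-TZVP. With the geometries unchanged, a better level, ωB97M-V/def2-TZVP, gives this step a reaction energy of -29.7 kcal/mol.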